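Start with `c1cc(/[CH:6]=[CH:3]/[CH2:5][O:9][C:1]#[N:2])ccn1`. A cyanate group hangs through its oxygen O9 on the methylene carbon C5. C5 is joined to C3, and C3 is doubly bonded to C6, which carries the pyridine ring at the position opposite the ring nitrogen. At the outer end of the cyanate sits the nitrogen N2, triply bonded to C1.

The product is `c1cc([C@H:6]([N:2]=[C:1]=[O:9])[CH:3]=[CH2:5])ccn1`. Here C6 holds an isocyanate group through N2, still next to the pyridine ring, and C5 has become the end of a vinyl group. So N2-C6 forms and O9-C5 breaks. Along the way C5-C3 rises to a double bond, C3-C6 drops to a single bond, C1-O9 rises to a double bond, and the triple bond N2-C1 becomes a double bond. The atoms N2, C1, O9, C5, C3 and C6 make up the ring of six atoms at the transition state.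

That much the drawings tell. What they leave open is the height of the saddle point. How high is it? And does that height stay the same number when the same geometries are handed to another method?

A convention comes before any energy: unless something else is named, an energy here is an electronic energy at ωB97M-V/def2-TZVP on geometries from B3LYP-D3(BJ)/def2-SVP in the gas phase, and a barrier is counted from the reactant at its lowest located minimum. On that footing the rearrangement has a barrier of 19.0 kcal/mol in electronic energy above the reactant at its lowest located minimum at ωB97M-V/def2-TZVP//B3LYP-D3(BJ)/def2-SVP in the gas phase.

This is one way of quoting the same saddle point. Side by side, with the saddle point and the minima on both sides kept as optimised at B3LYP-D3(BJ)/def2-SVP, the barrier in electronic energy above the reactant at its lowest located minimum in the gas phase comes to 14.1 kcal/mol at B3LYP-D3(BJ)/def2-SVP, 15.6 kcal/mol at B3LYP/6-31G(d), 13.0 kcal/mol at B3LYP-D3(BJ)/6-31G(d) and 19.0 kcal/mol at ωB97M-V/def2-TZVP.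

For one of these methods the difference is stated directly: set against B3LYP-D3(BJ)/def2-SVP, B3LYP/6-31G(d)//B3LYP-D3(BJ)/def2-SVP raises the barrier, counted from the reactant at its lowest located minimum, by 1.6 kcal/mol, both in electronic energy in the gas phase.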